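`COC(OC)[C@H:1]1[CH2:7][C:4](C(F)(F)F)=[N:8]1`

Trust the drawing and nothing else yet. The reactant is a four-membered ring of C1, C7, C4 and N8. On C1 sit a dimethoxymethyl group and one hydrogen, on C4 a trifluoromethyl group, and C7 is a methylene standing between C1 and C4. C4 and N8 are joined by a double bond, N8 and C1 by a single bond.

The step as drawn runs as follows: `COC(OC)[C@H:1]1[CH2:7][C:4](C(F)(F)F)=[N:8]1>>COC(OC)/[CH:1]=[N:8]/[C:4](C(F)(F)F)=[CH2:7]`. As drawn, from left to right, this step is a four-electron ring opening of a 1-azetine.

One bond breaks in the drawing: C7-C1. The other ring bonds are redrawn: C7-C4 rises to a double bond, N8-C1 rises to a double bond, and C4-N8 drops to a single bond. What remains on the right is an open chain, C1 joined to N8, N8 to C4, C4 to C7. N8 stays bonded to both C1 and C4, and C7 stays bonded to C4 alone of the ring atoms. C1 keeps its hydrogen and its dimethoxymethyl group, C4 keeps its trifluoromethyl group, and C7 becomes a methylene end.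

The drawing stops there. Energies and distances have to come from the calculation. Two terms are fixed now. Barriers are counted from the minimum at the reactant end of the path; unless something else is named they are given in electronic energy, in the gas phase, at B3LYP-D3(BJ)/def2-SVP. By bond order is meant the Wiberg bond order in the IAO basis. The path runs in one stage.

On the way up, how long is C7-C1, the one bond drawn as breaking, and how high does the energy stand? 24% into the stretch of the path in which the bonds change, the electronic energy at B3LYP-D3(BJ)/def2-SVP in the gas phase stands at 28.3 kcal/mol above the minimum at the reactant end of the path; C7-C1 is 1.97 Å long (bond order 0.78).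

Where does the transition state lie? The transition state comes at 38% of the stretch of the path in which the bonds change. How high is that saddle point? The computed answer is a 32.3 kcal/mol barrier in electronic energy above the minimum at the reactant end of the path at B3LYP-D3(BJ)/def2-SVP in the gas phase. Beside it stands a 34.4 kcal/mol barrier in electronic energy above the minimum at the reactant end of the path at ωB97M-V/def2-TZVP//B3LYP-D3(BJ)/def2-SVP in the gas phase.

How far has the bond change come at that point? Judged by how far the bond change has come at the transition state, 43% (under 40% early, over 60% late), the transition state is central; the per cent of the stretch says where it lies on the way, which is another measure. Where along the stretch does C7-C1 reach the midpoint of its change? C7-C1 is half changed at 42% of the stretch of the path in which the bonds change.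

Past the saddle point, what is left of C7-C1? 50% into the stretch of the path in which the bonds change, the electronic energy at B3LYP-D3(BJ)/def2-SVP in the gas phase stands at 30.0 kcal/mol above the minimum at the reactant end of the path; C7-C1 is 2.20 Å long (bond order 0.41). At 50% of that stretch the path is not yet at its end: the energy there lies 37.9 kcal/mol above the minimum at the product end of the path. The calculation gives a reaction energy of -7.9 kcal/mol in electronic energy between the minima at the two ends of the path at B3LYP-D3(BJ)/def2-SVP in the gas phase.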